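On one side of every reaction in this series stands `[CH2:7]=[CH:3]Cl`, whose chlorine sits on C3 and whose other alkene carbon, C7, is a methylene end. On the other side stands a nitrile oxide, as in `COc1ccc([C:4]#[N+:6][O-:5])cc1`, in which C4 is bonded to N6 and N6 to O5. The group on C4 is what varies across the five members. The 4-methoxyphenyl case is drawn in full as `COc1ccc([C:4]#[N+:6][O-:5])cc1.Cl[CH:3]=[CH2:7]>>COc1ccc([C:4]2=[N:6][O:5][C@H:3](Cl)[CH2:7]2)cc1`. In each member C4-C7 and O5-C3 form, C7-C3 drops to a single bond, and C4-N6 drops from a triple to a double bond. The reacting atoms form a ring of five atoms at the transition state.

Four members carry an aryl ring on C4. The 4-methoxyphenyl, 4-nitrophenyl and 4-fluorophenyl members bear their substituent on the ring carbon opposite the one bonded to C4. In `COc1ccccc1[C:4]#[N+:6][O-:5]` the methoxy group stands on the ring carbon next to that attachment point. In `C[Si](C)(C)[C:4]#[N+:6][O-:5]` silicon is bonded directly to C4, and this member has no ring.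

From these structures a forecaster ventured a ranking. The forecaster expected that the trimethylsilyl member would have the lowest barrier because the group would not conjugate with the dipole. The forecaster reasoned that each aryl ring would delocalise the dipole and raise the barrier above the silyl case. The forecaster thought that the nitro group would pull density out of C4 and weaken the conjugation, making the 4-nitrophenyl member the easiest aryl case. The forecaster judged that the 2-methoxyphenyl member would come next because the neighbouring ether group would twist the ring out of the dipole plane, a mistaken premise, since the starting dipole is linear and has no such plane. The nearly neutral fluorine should leave the 4-fluorophenyl member below the strong donor. The forecaster expected that the 4-methoxyphenyl member would have the highest barrier because its planar donor ring would stabilise the starting dipole most.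

For the energies that now enter, unless the sentence names something else, read every energy as electronic energy at ωB97M-V/def2-TZVP on geometries from B3LYP-D3(BJ)/def2-SVP in the gas phase and every barrier as measured from the separated molecules. As for the five barriers, the blind forecast that the barriers would rise in the order the trimethylsilyl member, the 4-nitrophenyl member, the 2-methoxyphenyl member, the 4-fluorophenyl member and the 4-methoxyphenyl member does not hold: in rising order of the barrier in electronic energy above the separated molecules at ωB97M-V/def2-TZVP//B3LYP-D3(BJ)/def2-SVP in the gas phase: the 4-nitrophenyl member, 13.8 kcal/mol, and the 4-fluorophenyl member, 14.3 kcal/mol, and the 4-methoxyphenyl member, 14.5 kcal/mol, and the 2-methoxyphenyl member, 14.8 kcal/mol, about the same; the trimethylsilyl member, 19.9 kcal/mol. The series covers a range of 6.1 kcal/mol between the lowest and the highest value of the barrier in electronic energy above the separated molecules at ωB97M-V/def2-TZVP//B3LYP-D3(BJ)/def2-SVP in the gas phase in the series.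

What of the reaction energies? Among the aryl cases the calculation gives a reaction energy of -52.2 kcal/mol in electronic energy between the separate, relaxed molecules of the two sides at ωB97M-V/def2-TZVP//B3LYP-D3(BJ)/def2-SVP in the gas phase for the 2-methoxyphenyl member. Next comes a reaction energy of -53.8 kcal/mol in electronic energy between the separate, relaxed molecules of the two sides at ωB97M-V/def2-TZVP//B3LYP-D3(BJ)/def2-SVP in the gas phase for the 4-nitrophenyl member. With silicon on C4 the computed value is a reaction energy of -37.8 kcal/mol in electronic energy between the separate, relaxed molecules of the two sides at ωB97M-V/def2-TZVP//B3LYP-D3(BJ)/def2-SVP in the gas phase for the trimethylsilyl member.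

The saddle points themselves remain to be described, and the charges are IAO charges and the bond orders are of Wiberg's kind, in the IAO basis, at B3LYP-D3(BJ)/def2-SVP. C4 carries the varied group. In rising order of the charge on C4 at the transition state: the trimethylsilyl member, -0.26 e; the 4-fluorophenyl member, 0.03 e, and the 4-methoxyphenyl member, 0.03 e, and the 4-nitrophenyl member, 0.03 e, and the 2-methoxyphenyl member, 0.04 e, about the same.

Turning to the forming bonds, the optimised structures have lengths of 2.09 Å for C4-C7 and 2.28 Å for O5-C3 at the transition state of the trimethylsilyl member. The corresponding saddle point of the nitro compound has lengths of 2.19 Å for C4-C7 and 2.42 Å for O5-C3 at the transition state of the 4-nitrophenyl member. In bond order, on average the two forming bonds stand at 32% of their change in bond order at the transition state of the trimethylsilyl member, and on average the two forming bonds stand at 25% of their change in bond order at the transition state of the 4-nitrophenyl member. Across the series, the transition state is early in all five members. How evenly do the two bonds change? The calculation assigns a synchronicity of 0.75 at the transition state of the 4-nitrophenyl member, a synchronicity of 0.76 at the transition state of the 4-methoxyphenyl member and a synchronicity of 0.77 at the transition state of the trimethylsilyl member.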